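`COC/[C:8](C)=[S+:4]/[O-:2].CC(=O)[C:3]#[CH:9]`

Start with the ring of five atoms in which the bonds change, C8, S4, O2, C3 and C9, and write the step out in full: `COC/[C:8](C)=[S+:4]/[O-:2].CC(=O)[C:3]#[CH:9]>>COC[C@@:8]1(C)[S:4][O:2][C:3](C(C)=O)=[CH:9]1`. As drawn, from left to right, this step is a 1,3-dipolar cycloaddition of a sulfine (a thiocarbonyl oxide) to an alkyne.

Reading the left side: C8 carries a methyl group and a methoxymethyl group and is doubly bonded to S4. S4 bears the positive charge and is joined to O2, which bears the negative charge. In the alkyne, C3 carries the acetyl group and C9 carries a hydrogen.

Two new bonds have to appear, C8-C9 and O2-C3. C8-S4 drops to a single bond, and C9-C3 drops to a double bond. In the drawn product, O2 stands between S4 and C3, C8 stands between S4 and C9, and the acetyl group stays on C3.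

One saddle point lies between these two ends, so what is "the barrier" here? From which starting point is it counted? What becomes of it when the same structures get another level or a solvent model?

Convention for these notes: what follows is electronic energy at ωB97M-V/def2-TZVP on geometries from B3LYP-D3(BJ)/def2-SVP in the gas phase wherever nothing else is named, with each barrier counted from the separated molecules. The step has a barrier in electronic energy above the separated molecules at ωB97M-V/def2-TZVP//B3LYP-D3(BJ)/def2-SVP in the gas phase that comes to 20.4 kcal/mol.

The same saddle point also has a barrier in electronic energy above the complex of the two partners at ωB97M-V/def2-TZVP//B3LYP-D3(BJ)/def2-SVP in the gas phase that comes to 26.2 kcal/mol.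

How far apart do the two zeros lie on the level that made the geometries? Counted from the complex of the two partners the barrier in electronic energy at B3LYP-D3(BJ)/def2-SVP in the gas phase is 10.4 kcal/mol higher than counted from the separated molecules. The depth of the complex is no sharp number here: in a double-zeta basis close partners borrow each other's basis functions, and that lowers both the complex and the transition state by a few kcal/mol against the separated molecules.

Now the structures stay fixed and only the energy method changes. Keeping the structures of the saddle point and of the minima on both sides as B3LYP-D3(BJ)/def2-SVP gave them, the barrier in electronic energy above the separated molecules in the gas phase is 9.0 kcal/mol at B3LYP-D3(BJ)/def2-SVP, 8.5 kcal/mol at B3LYP-D3(BJ)/6-31G(d), 14.6 kcal/mol at ωB97X-D/def2-SVP, 23.1 kcal/mol at ωB97X-D/def2-TZVP and 20.4 kcal/mol at ωB97M-V/def2-TZVP.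

Each shift can also be written out against the reference level of the geometries. Set against B3LYP-D3(BJ)/def2-SVP, B3LYP-D3(BJ)/6-31G(d)//B3LYP-D3(BJ)/def2-SVP moves the barrier, counted from the separated molecules, by 0.6 kcal/mol, which counts as about the same, both in electronic energy in the gas phase. Next in line, set against B3LYP-D3(BJ)/def2-SVP, ωB97X-D/def2-SVP//B3LYP-D3(BJ)/def2-SVP raises the barrier, counted from the separated molecules, by 5.5 kcal/mol, both in electronic energy in the gas phase. And with the triple-zeta basis, set against B3LYP-D3(BJ)/def2-SVP, ωB97X-D/def2-TZVP//B3LYP-D3(BJ)/def2-SVP raises the barrier, counted from the separated molecules, by 14.0 kcal/mol, both in electronic energy in the gas phase.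

Solvent comes last, with three continuum settings in a row. Going from the gas phase to a conductor-like polarizable continuum model of acetonitrile at B3LYP-D3(BJ)/def2-SVP, in electronic energy, raises the barrier, counted from the separated molecules, by 1.7 kcal/mol. Next in the row, going from the gas phase to the SMD (solvation model based on density) continuum model of acetonitrile at B3LYP-D3(BJ)/def2-SVP, in electronic energy, moves the barrier, counted from the separated molecules, by 0.9 kcal/mol, which counts as about the same. And the third, going from the gas phase to a conductor-like polarizable continuum model of toluene at B3LYP-D3(BJ)/def2-SVP, in electronic energy, raises the barrier, counted from the separated molecules, by 1.1 kcal/mol.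

Where does the step lead? The step ends with a reaction energy in electronic energy between the minima at the two ends of the path at ωB97M-V/def2-TZVP//B3LYP-D3(BJ)/def2-SVP in the gas phase that comes to -45.5 kcal/mol. It also carries a reaction energy in electronic energy between the minima at the two ends of the path at B3LYP-D3(BJ)/def2-SVP in the gas phase that comes to -53.3 kcal/mol.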